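Here is the structure to work from: `C[C@H:3]1CN2c3ncnc4c(F)c(-c5c(O)cccc5F)c(Cl)c(c34)OCC[C@H]2[CH2:7][N:2]1[C:5](=[O:1])[CH:6]=[CH2:4]`. I start at the far end, on the phenol ring, where a hydroxyl group and a fluorine sit on either side of the bond to the core. That bond lands on a benzene ring, with a fluorine on one side of the attachment point and a chlorine on the other. The benzene ring is fused to a pyrimidine. Next to the chlorine, the benzene ring carries an ether oxygen, and an ethylene chain leads from that oxygen to a ring-fusion carbon of a piperazine. The piperazine's other fusion atom is the nitrogen sitting on the pyrimidine. Walking on around the piperazine brings me to the methylene C7 on one route and to C3, which holds a methyl group, on the other. Both are bonded to N2, and N2 carries the acryloyl group: C5 with its oxygen O1, then C6, then the terminal C4.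

No bond forms or breaks: this is a rotation around the carbon-nitrogen bond in a tertiary amide.

The moving part is C5-N2, with the ring atoms C3 and C7 on the nitrogen end and O1 and C6 on the carbonyl end. The drawing leaves plenty open for me to chase. Which ring neighbour of N2 faces O1 at each end of the path? What happens to C5-N2 and to the shape at N2 along the way? Does the acryloyl tail stay put? What does the trip cost?

The origin of both geometries and energies is the neural network potential OrbMol v2.

In the starting form C3 stands on the side of O1, and in the final form C7 does. The torsion angle O1-C5-N2-C7 moves from about 140° through 64° at the top of the barrier to about -10°. In the starting form the torsion O1-C5-N2-C3 is about 5°, at the top of the barrier -64°, in the final form about -155°. At the top of the barrier C3 and C7 straddle the carbonyl plane and lean toward O1.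

Now the bonds and the nitrogen. At the top of the barrier C5-N2 measures 1.45 Å; it is 1.38 Å in the starting form and 1.38 Å in the final form. The angle sum at N2 goes from 346° in the starting form to about 335° at the top of the barrier and to 352° in the final form.

OrbMol v2 was built to copy ωB97M-V with def2-TZVPD.

Over on the carbonyl carbon, I check the remaining bonds. C5-O1 moves from 1.22 Å through 1.21 Å at the top of the barrier to 1.22 Å. In the starting form C5-C6 is 1.50 Å, at the top of the barrier 1.49 Å, in the final form 1.50 Å.

C6-C5 turns as well on the way. At the top of the barrier the tilt about C6-C5, counted from flat, comes to about 0°; it is about 20° in the starting form and about 40° in the final form.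

The scale is gas-phase electronic energy, from the first minimum.

The path takes a climb of 14.2 kcal/mol to the saddle point.

The path was traced from a single starting conformer.

The second minimum sits 4.2 kcal/mol above the first. That leaves a return barrier of 10.0 kcal/mol.

Only one of the two ways over the top was calculated.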